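`COC(OC)[C@@H]1C[C@H:4]2[N:8]=[N:7][C@:2]1(C)[N:6]=[N:5]2`

Look at what sits on the reacting atoms in this drawing. C2 is a bridgehead carbon that carries a methyl group, and C4, the other bridgehead, is a methine with a single hydrogen. Next to C2 stands a ring carbon bearing a dimethoxymethyl group, and a methylene links that carbon to C4. Two azo bridges span the bridgeheads: one runs from C2 through N6 and N5 to C4, the other from C2 through N7 and N8 to C4.

Here is the step as drawn: `COC(OC)[C@@H]1C[C@H:4]2[N:8]=[N:7][C@:2]1(C)[N:6]=[N:5]2>>COC(OC)[C@@H]1C[CH:4]=[N:8][N:7]=[C:2]1C.[N:5]#[N:6]`.

The step drawn here, read from left to right, is a retro-Diels-Alder loss of dinitrogen from the bicyclic adduct of an azine and an alkene.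

Which bonds must go? You can read that off the drawing: C2-N6 and N5-C4 break, and N5 and N6 leave as dinitrogen, with N5-N6 rising from a double to a triple bond. In the part that stays, C2-N7 and C4-N8 gain double-bond character, and N8-N7 drops to a single bond. What remains is a six-membered ring.

What would you expect from these structures alone? The forecaster reasoned that the release of dinitrogen should make this a strongly exothermic fragmentation, with the barrier kept down and an early transition state. The forecaster expected the two bonds to break in one stage through a single transition state. The forecaster reasoned that C2-N6 should stretch ahead of N5-C4 because the methyl group and the neighbouring azo nitrogen should support partial cleavage at C2.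

Now let us walk the path, and you need two conventions for that. Energies are given in electronic energy at B3LYP-D3(BJ)/def2-SVP in the gas phase, unless something else is named, and a barrier is counted from the minimum at the reactant end of the path. By bond order is meant the Wiberg bond order in the IAO basis, by charge the IAO charge.

Put your eye on C2-N6 and N5-C4: at 1% of the stretch of the path in which the bonds change the electronic energy at B3LYP-D3(BJ)/def2-SVP in the gas phase is 1.4 kcal/mol above the minimum at the reactant end of the path, with C2-N6 at 1.54 Å (bond order 0.90), N5-C4 at 1.51 Å (0.93).

Where does the transition state lie? The transition state comes at 31% of the stretch of the path in which the bonds change. The blind forecast that the transition state would be early does not hold: judged by how far the bond changes have come at the transition state, 43% on average (under 40% early, over 60% late), the transition state is central; the per cent of the stretch says where it lies on the way, which is another measure.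

How high is the summit? The calculation gives a barrier of 13.3 kcal/mol in electronic energy above the minimum at the reactant end of the path at ωB97M-V/def2-TZVP//B3LYP-D3(BJ)/def2-SVP in the gas phase. Beside it stands a barrier of 10.2 kcal/mol in electronic energy above the minimum at the reactant end of the path at B3LYP-D3(BJ)/def2-SVP in the gas phase. The blind forecast of 22.0 kcal/mol for the barrier in electronic energy above the minimum at the reactant end of the path at B3LYP-D3(BJ)/def2-SVP in the gas phase lies 11.8 kcal/mol over the calculated value.

Do the two breaking bonds go in step, or one after the other? The blind forecast that C2-N6 would change before N5-C4 along the path does not hold: along the path C2-N6 and N5-C4 change together. C2-N6 reaches half of its change at 35% of the stretch of the path in which the bonds change, and N5-C4 reaches half of its change at 36% of that stretch. On the shape of the path, the blind forecast that the path would run in one stage holds: along the path the bonds change in one stage.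

Now return to C2-N6 and N5-C4 on the far side of the summit: at 49% of the stretch of the path in which the bonds change the electronic energy at B3LYP-D3(BJ)/def2-SVP in the gas phase is 5.1 kcal/mol above the minimum at the reactant end of the path, with C2-N6 at 2.00 Å (bond order 0.30), N5-C4 at 1.98 Å (0.32).

At 49% of that stretch the path is not yet at its end: the energy there lies 40.0 kcal/mol above the minimum at the product end of the path. For the whole step the calculation finds a -34.9 kcal/mol reaction energy in electronic energy between the minima at the two ends of the path at B3LYP-D3(BJ)/def2-SVP in the gas phase.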